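The pair: `C[C@@H:7]1[C:9](=O)[CH:3]=[C:4]1c1c(F)c(F)c(F)c(F)c1F>>C/[CH:7]=[C:4](/c1c(F)c(F)c(F)c(F)c1F)[CH:3]=[C:9]=O` and `C[C@@H:7]1[C:9](=O)[CH:3]=[C:4]1Cl>>C/[CH:7]=[C:4](/Cl)[CH:3]=[C:9]=O`. One class holds both reactions shown: taken from left to right as drawn, either one is an electrocyclic ring opening of a cyclobutenone to a vinylketene.

The single change between the two structures is the group on C4: a pentafluorophenyl ring in the pentafluorophenyl member, bonded through its one carbon that carries no fluorine, and a chlorine atom in the chloro member. On the left-hand side, each member is a cyclobutenone: a four-membered carbon ring with a ketone carbonyl, a ring double bond and a methyl group on its saturated carbon. Going round the ring, C9 carries the carbonyl oxygen, C3 is double-bonded to C4, and C7, with the methyl group, is bonded to both C4 and C9. On the right-hand side, each member is an open-chain vinylketene, running from the methyl group through C7, C4 and C3 to C9 and its oxygen. For both members, C9-C7 breaks and the ring is gone. C9-C3 rises to a double bond, and C4-C7 rises to a double bond. C3-C4 drops to a single bond. C4 is itself an atom whose bonds change, and it holds the varied group on both sides. On the left-hand side, C3 and C7 flank C4, with C9 opposite it in the ring. On the right-hand side, C3 and C7 flank it again, and C9 is reached through C3.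

A difference of 1.0 kcal/mol or less is too close to call; above that, the lower reaction energy is the more negative or less positive one; neither the kind of energy nor the medium changes: each number is an electronic reaction energy in the gas phase; at neither level is a structure relaxed again: reactants and products stand as optimised at B3LYP-D3(BJ)/def2-SVP; a reaction energy is, for both members, the difference between the reactant and the product, each at its lowest located minimum, left-hand side subtracted from right-hand side. The pentafluorophenyl member has a reaction energy of 0.5 kcal/mol at B3LYP-D3(BJ)/def2-SVP, the chloro member one of -3.3 kcal/mol, so that the chloro member lies 3.8 kcal/mol lower. At B3LYP-D3(BJ)/def2-TZVP, -2.3 kcal/mol is computed as the reaction energy of the pentafluorophenyl member, -5.2 kcal/mol as that of the chloro member; the chloro member's reaction energy is the lower of the two, by 2.9 kcal/mol. On paper, the chloro member's reaction forwards and the pentafluorophenyl member's backwards add up to an exchange, whose energy is the chloro member's reaction energy less the pentafluorophenyl member's. Putting B3LYP-D3(BJ)/def2-TZVP in place of B3LYP-D3(BJ)/def2-SVP shifts the pentafluorophenyl member's reaction energy by -2.8 kcal/mol and the chloro member's by -1.9 kcal/mol; that takes the difference from -3.8 kcal/mol to -2.9 kcal/mol: a change of 0.9 kcal/mol. The count for this class covers 350 pairs built from 307 reactions: the median shift of a reaction energy is 1.9 kcal/mol in size, the median change of a difference 0.7 kcal/mol; eight in ten differences change by 1.4 kcal/mol or less; a lower member can be named at B3LYP-D3(BJ)/def2-SVP in 259 pairs: at B3LYP-D3(BJ)/def2-TZVP the same member is lower in 220, the other in none, and the call is too close in 39; that count includes this pair. For one more pair from the class, carry the difference at B3LYP-D3(BJ)/def2-SVP over unchanged; eight times out of ten the difference at B3LYP-D3(BJ)/def2-TZVP lies within 1.4 kcal/mol of that; in 220 of the 259 ranked pairs the lower member stays the same; for a single reaction energy the median shift is 1.9 kcal/mol, two times the difference's 0.7 kcal/mol or more; what is measured is the change of level, not the error of either level. For this pair the rule is off by 0.9 kcal/mol, a miss within the 1.4 kcal/mol that covers eight pairs in ten; at B3LYP-D3(BJ)/def2-SVP as at B3LYP-D3(BJ)/def2-TZVP, the lower reaction energy belongs to the chloro member.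

How often such an estimate holds was counted on some computed cases of the class; for further cases it may hold less often.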